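`Br[C:2]([CH:8]=[CH2:7])=[CH2:9].FC(F)(F)[CH:1]=[O:3]>>FC(F)(F)[C@@H:1]1[CH2:9][C:2](Br)=[CH:8][CH2:7][O:3]1`

`Br[C:2]([CH:8]=[CH2:7])=[CH2:9].C1CC1[CH:1]=[O:3]>>Br[C:2]1=[CH:8][CH2:7][O:3][C@@H:1](C2CC2)[CH2:9]1`

As drawn, from left to right, either reaction is a hetero-Diels-Alder reaction of a diene with a heterodienophile.

The diene is common to the trifluoromethyl member and the cyclopropyl member: a chain of four carbons running C9, C2, C8, C7, with double bonds C9-C2 and C8-C7 and a bromine atom on C2. The partner in each member is an aldehyde, whose carbon C1 carries one hydrogen and a double bond to the oxygen O3. Two bonds form: C9-C1 joins one methylene end of the diene to the aldehyde carbon, and C7-O3 joins the other methylene end to the aldehyde oxygen. No bond breaks as drawn. C9-C2, C8-C7 and C1-O3 each drop to a single bond, and C2-C8 rises to a double bond. The one group that is changed stands on C1, an atom that gains a bond: a trifluoromethyl group in the trifluoromethyl member, a cyclopropyl ring attached through one of its carbons in the cyclopropyl member. Each product is a ring of six atoms, one oxygen and five carbons, running C1, C9, C2, C8, C7, O3. Its one ring double bond is C2-C8, the bromine remains on C2, and C1 is drawn as a stereocentre bearing the varied group.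

A gap is called only where it is larger than 1.0 kcal/mol; the kind of energy and the medium stay the same throughout: electronic energy, in the gas phase; the energies at both levels rest on the geometries optimised at B3LYP-D3(BJ)/def2-SVP; either member's barrier starts from the separated molecules.

At M06-2X/def2-TZVP the calculation gives 17.2 kcal/mol for the trifluoromethyl member and 27.3 kcal/mol for the cyclopropyl member; between the two lies a gap of 10.1 kcal/mol, the trifluoromethyl member being the lower.

The trifluoromethyl member comes to a barrier of 17.3 kcal/mol at ωB97M-V/def2-TZVP, the cyclopropyl member to one of 27.2 kcal/mol; the trifluoromethyl member's is the lower by 9.9 kcal/mol.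

The trifluoromethyl member's barrier moves by +0.1 kcal/mol from M06-2X/def2-TZVP to ωB97M-V/def2-TZVP, the cyclopropyl member's by -0.1 kcal/mol; the gap between the two, counted as the cyclopropyl member's barrier less the trifluoromethyl member's, changes from +10.1 kcal/mol to +9.9 kcal/mol, by 0.2 kcal/mol.

Across 527 counted pairs of 530 reactions in this class, the median size of a barrier's move is 0.5 kcal/mol, that of a gap's move 0.2 kcal/mol; 0.4 kcal/mol or less is the move of eight gaps in ten; 379 of the pairs have a gap that is called at M06-2X/def2-TZVP: at ωB97M-V/def2-TZVP the order is kept in 361 of these, turned round in none and too close to call in 18; this pair is one of those counted.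

Should a further pair of this class come up, the gap at M06-2X/def2-TZVP carries over to ωB97M-V/def2-TZVP as it is, within 0.4 kcal/mol in eight cases of ten; a single barrier is another matter: its median move, 0.5 kcal/mol, is at least twice the gap's, 0.2 kcal/mol; what is counted is what the change of level does to a pair's gap, not the error of either level.

Worked on this pair: a move of 0.2 kcal/mol, within the allowance of 0.4 kcal/mol; the trifluoromethyl member has the lower barrier at M06-2X/def2-TZVP and at ωB97M-V/def2-TZVP alike: the order holds.

How often such an estimate holds was counted on some computed cases of the class; for further cases it may hold less often.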